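Start with what the drawing carries at the reacting atoms: `C[C:5](C)=[S+:8][O-:7].O=C/[CH:9]=[CH:1]/c1ccco1>>C[C:5]1(C)[S:8][O:7][C@H:9](C=O)[C@H:1]1c1ccco1`. The step drawn here, read from left to right, is a 1,3-dipolar cycloaddition of a sulfine (a thiocarbonyl oxide) to an alkene.

The sulfine is `C[C:5](C)=[S+:8][O-:7]`. C5 carries two methyl groups and no hydrogen, and it is double-bonded to S8. S8 has the formal positive charge and a single bond to O7, which has the formal negative charge. The three-atom unit runs C5, S8, O7, and its two ends are C5 and O7.

The alkene partner is `O=C/[CH:9]=[CH:1]/c1ccco1`. Its double bond joins C9 and C1, and each of these two carbons has one hydrogen. C9 bears the aldehyde group, so the carbon-oxygen double bond of that group stands one atom away from C9. C1 bears the furan ring, attached through the ring carbon next to the ring oxygen. The aldehyde group and the furan ring are trans across the alkene as drawn. C5 thus brings two methyl groups to the reaction, while C9 and C1 bring one unsaturated substituent each.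

The product is `C[C:5]1(C)[S:8][O:7][C@H:9](C=O)[C@H:1]1c1ccco1`. Reading the labels across the arrow, C5-C1 forms and O7-C9 forms, both in the same step. That makes two new bonds, one carbon-carbon and one carbon-oxygen. C5-S8 drops to a single bond, and C1-C9 drops to a single bond. S8-O7 is drawn single on both sides, so the drawing alone shows no change there. No bond breaks as drawn, and the formal charges on S8 and O7 are gone from the product.

Going round the product: C5 is bonded to S8, S8 to O7, O7 to C9, C9 to C1, and C1 back to C5, so a ring closes. C5 keeps both methyl groups, C9 keeps the aldehyde group, and C1 keeps the furan ring. Neither the aldehyde group nor the furan ring changes as drawn. C9 and C1 are both drawn with a defined configuration in the product.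

At the saddle point the reacting atoms form a ring of five atoms, and the calculated structure is exo, with the aldehyde carbonyl group s-cis to the reacting C1-C9 double bond.

A bond's progress is the share made of its change in Wiberg bond order from end to end of the path; the energies, electronic, in the gas phase, at B3LYP-D3(BJ)/def2-SVP, count from the complex of the two partners. 20.4 kcal/mol is the barrier, -18.4 kcal/mol the reaction energy. The saddle point has C5-C1 at 2.19 Å (bond order 0.41) and O7-C9 at 2.05 Å (bond order 0.39). There the two forming bonds have come 41% of their way on the mean; in its class, 299 steps computed alike, the median is 37% and eight of ten lie between 33% and 39%: this step lies over the upper end of that span. Cut in two at their median reaction energy, -30.6 kcal/mol, these steps part so: the more downhill half has its saddle points at a median of 36%, the other half at 38%: in this class the bonds have come less far at the saddle points of the more downhill steps; this step is of the less downhill half. Three classes computed alike, in the order of their median reaction energies, each with that median and with the median of how far the bonds have come at its saddle points: 145 steps of the kind a 1,3-dipolar cycloaddition of an azide to an alkyne: -66.6 kcal/mol, 22%; this step's own class, 299 steps: -30.6 kcal/mol, 37%; 32 steps of the kind a [2+2] cycloreversion of a cyclobutanone to a ketene and an alkene: +22.7 kcal/mol, 52%. In this step's class the bonds have come within 4 points of the class's median in eight of ten or more of the steps: so much to allow for on a next step of the class; less far the more downhill that next step is. A basis as small as def2-SVP describes oxidised sulfur poorly. With the geometries unchanged, a better level, ωB97M-V/def2-TZVP, gives this step a barrier of 27.5 kcal/mol. At ωB97M-V/def2-TZVP the median reaction energy for this step's class would be about -27 kcal/mol in place of -30.6 kcal/mol.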